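What could the forecaster see, and what not? It could see the drawn structures, `O[CH2:2][O:5][CH2:6][OH:4]>>[O:5]=[CH2:6].O[CH2:2][OH:4]`, the list of bonds that change, and the method. It saw no length, no bond order and no energy. The reactant `O[CH2:2][O:5][CH2:6][OH:4]` carries a hydroxyl group on each of its two methylene carbons, with the ether oxygen O5 between them. The products are `[CH2:6]=[O:5]` and `O[CH2:2][OH:4]`. Between the two pictures C2-O4 forms, C2-O5 breaks and C6-O4 breaks, and the four reacting atoms C2, O5, C6 and O4 close a ring of four at the transition state.

What has to be known to name a barrier from that alone? The forecaster reasoned that the whole hydroxyl group changes carbon and that no hydrogen is handed over. It pictured a substitution at the saturated carbon C2 in which the incoming and the leaving oxygen would stand on the same side. Such an arrangement should be electronically costly, and the forecaster expected a very high barrier. The forecaster thought that the hydroxyl group remaining on C2 could lend a lone pair, and it reasoned that the O5-C6 unit could take on double-bond character. The forecaster argued that this help should bring the guess toward the bottom of the range it assumed for four-centre exchanges.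

And the geometry? The forecaster expected C6-O4 to be stretched substantially, since it thought the carbonyl product would be taking shape at the saddle point. The forming contact C2-O4 should, to the forecaster, be about as long or slightly longer. The forecaster judged both bonds to the migrating oxygen to be comparably elongated. It reasoned that the energy difference between the two sides would be small beside the barrier, so it expected a central transition state.

The RGD1 data set reports no path followed from this saddle point at a DFT level; it assigned the saddle point to this reaction with a trained classifier. The saddle point and the energies are the set's: electronic energies at B3LYP-D3/TZVP in the gas phase, each side as the set optimised it, each molecule on its own. Ours, at B3LYP-D3(BJ)/def2-SVP on the set's geometries, are the bond orders (Wiberg, IAO basis) and the IAO charges.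

How long is the new contact at the saddle point? The optimised structure has a C2-O4 distance of 2.16 Å at the transition state. On this forming bond: the forecast of 2.00 Å for C2-O4 was 0.16 Å too short. Where does the other bond to O4 stand? The same structure shows a C6-O4 distance of 1.55 Å. The forecast of 1.95 Å for C6-O4 was 0.40 Å too long. The third bond to ask about is the ether link to C2, and here C2-O5 at the transition state, 2.39 Å, is longer than C6-O4, 1.55 Å.

Do the bond orders divide the ring in the same manner? In the calculation the bond order of C6-O4 at the transition state, 0.73, is larger than that of C2-O5, 0.26. The new bond has a C2-O4 bond order of 0.31 at the transition state, and the carbonyl in the making has a C6-O5 bond order of 1.31.

How far has each bond come, as a share of its own change? For the ether link, C2-O5 has made 73% of its change in bond order. For the two bonds to O4, C2-O4 has made 31% of its change in bond order, and C6-O4 has made 28% of its change in bond order. Set side by side, C2-O5 is further along than C6-O4 at the transition state, and C2-O4 and C6-O4 are about equally far along at the transition state. Over the whole ring, the three forming and breaking bonds have made 44% of their change in bond order on average at the transition state. As to where that places the saddle point: the blind forecast that the transition state would be central holds: this is a central transition state.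

What remains is the energy. How do the two sides compare? The products stand at a 9.0 kcal/mol reaction energy. For the way back the data set has a 54.8 kcal/mol reverse barrier above the separate products. How high is the forward climb? The calculation finds a barrier above the reactant that comes to 63.8 kcal/mol. Regarding that height, the blind forecast of 85.0 kcal/mol for the barrier was 21.2 kcal/mol too high.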